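The bonds to make and break can be read straight off the drawing: `C[C:1]#[N+:5][N-:4]/[C:8](C)=[N:7]/c1cccc(F)c1>>C[c:1]1[n:5][n:4][c:8](C)[n:7]1-c1cccc(F)c1`. One bond has to form, C1-N7, and none breaks outright. The rest is a reshuffling of bond orders along the chain.

On the left the chain runs C1, N5, N4, C8, N7: an open string of five atoms, with a methyl group on C1, another methyl group on C8 and a meta-fluorophenyl ring on N7. As drawn, C1-N5 is a triple bond, N5 carries a formal plus and N4 a formal minus. N4-C8 is a single bond and C8-N7 is a double bond. The two ends of the string are the atoms that have to meet. C1 starts with two neighbours, its methyl carbon and N5, and N7 starts with two, C8 and the fluorophenyl ring. In the product each of them has three.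

The product `C[c:1]1[n:5][n:4][c:8](C)[n:7]1-c1cccc(F)c1` is a five-membered ring with two carbons and three nitrogens, a triazole, and the fluorophenyl ring stands on the nitrogen between the two methyl-bearing carbons. It carries no formal charges. Written with alternating bonds, the ring has C1-N5 as a double bond, N4-C8 rises to a double bond, and C8-N7 drops to a single bond. The nitrogen-nitrogen bond stays single as drawn. This is one reaction step, so there is one saddle point to look at between reactant and product, and its height is the question.

Each number in a solvent rests on single points at the gas-phase geometries, in electronic energy at B3LYP-D3(BJ)/def2-SVP, and is set against the gas phase; the barrier is counted from the minimum at the reactant end of the path; up to 0.5 kcal/mol counts as about the same. For this closure the calculation finds a barrier of 5.2 kcal/mol in the gas phase. For acetonitrile, the conductor-like model raises the barrier by 0.9 kcal/mol; SMD raises it by 1.0 kcal/mol. For toluene, the conductor-like model raises the barrier by 0.5 kcal/mol; SMD raises it by 0.7 kcal/mol: the first counts as about the same as in the gas phase. In the conductor-like model the barrier comes out about the same in acetonitrile and in toluene: 0.4 kcal/mol apart. Charges are IAO charges. The labelled atoms are C1, the carbon with the methyl group at the triple-bond end of the chain; N5 and N4, the two nitrogens inside the chain; C8, the carbon with the other methyl group; and N7, the nitrogen with the fluorophenyl ring: C1-N7 forms, C1-N5 goes from triple to double, N4-C8 rises to a double bond and C8-N7 drops to a single bond. The labelled atoms bear about as much charge, whatever its sign, at the transition state as at the reactant end of the path. Take 100 steps computed alike whose labelled atoms bear about as much charge, signs aside, at the transition state: acetonitrile in the conductor-like model lowers the barrier in 46 of them, leaves it about the same in 36 and raises it in 18; this step is among the 18 with the higher barrier; in SMD acetonitrile raises this step's barrier.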